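`C[Se][C@@H:2]1[O:6][O:1][O:8][CH2:3]1`

A methylselanyl group and one hydrogen sit on C2 of the ring in `C[Se][C@@H:2]1[O:6][O:1][O:8][CH2:3]1>>[O:8]=[CH2:3].C[Se]/[CH:2]=[O+:6]\[O-:1]`, and next to C2 stands C3, a methylene carbon with two hydrogens. As drawn, from left to right, this step is a cycloreversion of a primary ozonide to a carbonyl oxide and a carbonyl compound.

The reactant `C[Se][C@H:2]1[CH2:3][O:8][O:1][O:6]1` is a saturated five-membered ring of two carbons and three oxygens. Its ring atoms run in the order C2, O6, O1, O8, C3, and the ring closes through the bond from C3 to C2. The three oxygens form an unbroken chain between the two carbons, and every ring bond is drawn single. O1 is the middle oxygen of that chain, with oxygen on both sides, while O6 and O8 each stand between a carbon and O1. The selenium atom lies outside the ring, bonded to C2 and to its methyl group, and it keeps both of these bonds in the product as drawn. C2 is the one stereocentre of the reactant, with four different substituents: selenium, hydrogen, O6 and C3. C3 carries nothing beyond its two hydrogens and its two ring neighbours.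

Two ring bonds break, C2-C3 and O1-O8. Removing them cuts the ring into two fragments, one holding C3 and O8, the other holding C2, O6 and O1. In the smaller fragment, O8-C3 rises to a double bond, which gives formaldehyde, `C=O`. In the larger fragment, C2-O6 rises to a double bond, which gives `C[Se]/[CH:2]=[O+:6]\[O-:1]`. There C2 bears the methylselanyl group and its hydrogen and is no longer a stereocentre, O6 bears a formal positive charge, and O1, now a terminal oxygen, bears a formal negative charge. As drawn, selenium and O1 stand cis across the new double bond.

In this class one molecule passes through the saddle point; level, geometries and harmonic frequencies: B3LYP-D3(BJ)/def2-SVP; an ideal gas, 298.15 K, 1 atm; barriers count from the reactant at its lowest located minimum. A Gibbs free energy of activation adds to the electronic barrier the changes in zero-point energy, thermal enthalpy and, times minus the temperature, entropy. This reaction's barrier: 19.2 kcal/mol in electronic energy, 16.9 kcal/mol in free energy; the correction is -2.3 kcal/mol. The entropy term alone comes to -0.3 kcal/mol: a single molecule keeps its translation and nearly all its rotation on the way to the saddle point. 32 reactions counted for the class: a median correction of -2.1 kcal/mol, four in five between -2.5 kcal/mol and -1.6 kcal/mol; here it lies inside that range. For a further reaction of the class: its electronic barrier less 2.1 kcal/mol, margin 0.5 kcal/mol: enough in at least four of five counted reactions. For this reaction the median correction gives 17.1 kcal/mol, the computed barrier 16.9 kcal/mol: a gap of 0.2 kcal/mol, inside the margin.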